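The case is this molecule: `[n:1]1(-[c:10]2[c:3](ccc[cH:11]2)[O:8][CH3:5])[c:7](=[O:4])c(CC=C)c(OC(C)=O)c2[c:9]1[n:6]ccc2`. From the allyl chain at one end, the walk enters the core at the ring carbon between the acetoxy-bearing carbon and C7, then passes through C7 to reach N1, whose other ring neighbour, C9, is bonded to N6. From N1, the bond N1-C10 leads out to the anisole ring, and rotation about this bond is the motion at issue. No bond forms or breaks: this is a biaryl-type turn through the plane. Of the four atoms beside the axis, C7 bears a carbonyl oxygen, C9 belongs to a fused ring, C11 bears a hydrogen and C3 bears a methoxy group. Going through the plane brings C9 past C11 and C7 past C3. The origin of both geometries and energies is OrbMol v2, which is a neural network potential.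

The forecaster, given only the drawing and the motion, noted that the pyridine-type N6 on C9 took the place of a peri hydrogen, which removed the usual worst contact on that side. It placed the rings near perpendicular at the start, with the methoxy oxygen and O4 repelling each other and the nitrogen lone pair already committed to the amide, and it allowed a small departure with H11 leaning toward N6. For the passage through the plane, it judged H11 sliding past N6 to be cheap and perhaps mildly attractive, whereas the methoxy oxygen had to meet O4 head-on, a squeeze between two negatively polarised oxygens. It pointed the methyl on O8 away from that contact and had the angles at N1 and C10 splay, with the carbonyl and methoxy bending out of plane. The lactam ring, holding O4 nearer than a tighter imide ring would, counted toward a costlier passage, while the compact oxygen and the easy N6 side counted against it. The allyl and acetoxy groups it set aside as remote.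

The calculation follows the aryl ring from one side of the core through to the other. The twist about N1-C10 runs from about 85° through 12° at the top of the barrier to about 85°. On the twist at the start the forecaster said 77°, which is about 8° too narrow. The zero is the starting minimum, in gas-phase electronic energy. The path passes through a saddle point 28.7 kcal/mol above the start. The path started from a single starting conformer. For the barrier the guess stood at 17.0 kcal/mol, 11.7 kcal/mol too low. The end lies at 0.1 kcal/mol against the start, which counts as level. The two edges of the passage come next. On the edge where C9 faces C11, the closest contact at the top of the barrier is N6···H11 at 2.22 Å. Where C7 passes C3, O4···O8 closes to 2.53 Å at the top of the barrier. The geometry at the axis completes the picture. The angle C7-N1-C10 reads 125° at the top of the barrier, against 117° in the starting form and 117° in the final form. N1-C10 goes from 1.43 Å in the starting form to 1.44 Å at the top of the barrier and to 1.44 Å in the final form. One note on origin applies to all these numbers. The potential mimics ωB97M-V with def2-TZVPD. Attention then moves to the methoxy group, whose methyl C5 sits on O8. A turn about C3-O8 comes with the motion. The passage with C9 facing C3 was not computed.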